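The ring of reacting atoms at the saddle point of `CO/[CH:9]=[CH:3]/[CH:1]=[CH:6]/C.CCOC(=O)[C:4]#[CH:8]>>CCOC(=O)[C:4]1=[CH:8][C@H:6](C)[CH:1]=[CH:3][C@@H:9]1OC` has six members: C9, C3, C1, C6, C8 and C4. In the open-chain partner, C9 bears the methoxy group and C6 the methyl group. In the alkyne, C4 bears the ester group and C8 a hydrogen. Reading across the arrow, C6-C8 and C9-C4 form as new bonds. C1-C3 rises to a double bond, while C6-C1 and C3-C9 each drop to a single bond. C8-C4, drawn triple on the left, is drawn double on the right, inside the six-membered ring of the product.

The step drawn here, read from left to right, is a Diels-Alder reaction with an alkyne as the dienophile. Turning an acyl group about its bond to the alkyne carbon can give more than one saddle point, and only one of them is given here, so its barrier is not shown to be the lowest; in a check of twelve reactions of ester and ketone alkynes (b3lyp-d3bj with def2-svp, three starts each, one group turned) two or three were found, the next about as high as the lowest on ten.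

The saddle point and the minima on both sides were optimised at B3LYP-D3(BJ)/def2-SVP, in gas phase; each further level discussed here is a single point on those geometries. Two questions are open. What does each level give for the barrier and for the reaction energy, and what shift separates each barrier from that of the geometry's own level?

Unless something else is named, barriers are counted from the separated molecules and given in electronic energy, in the gas phase, at B3LYP-D3(BJ)/def2-SVP. The geometry's own level yields a barrier of 8.1 kcal/mol above the separated molecules, in electronic energy at B3LYP-D3(BJ)/def2-SVP in the gas phase. For the step as a whole, the calculation arrives at a -64.1 kcal/mol reaction energy between the separate, relaxed molecules of the two sides, in electronic energy at B3LYP-D3(BJ)/def2-SVP in the gas phase.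

What happens when the functional stays and the basis set is exchanged? That pairing yields a barrier of 7.5 kcal/mol above the separated molecules, in electronic energy at B3LYP-D3(BJ)/6-31G(d)//B3LYP-D3(BJ)/def2-SVP in the gas phase. The step as a whole then carries a -65.2 kcal/mol reaction energy between the separate, relaxed molecules of the two sides, in electronic energy at B3LYP-D3(BJ)/6-31G(d)//B3LYP-D3(BJ)/def2-SVP in the gas phase. In electronic energy in the gas phase, the change from B3LYP-D3(BJ)/def2-SVP to B3LYP-D3(BJ)/6-31G(d)//B3LYP-D3(BJ)/def2-SVP moves the barrier, counted from the separated molecules, by 0.6 kcal/mol: the two values count as about the same.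

A second functional now enters, with two basis sets in turn. Its entry with the basis set just met comes to a barrier of 11.6 kcal/mol above the separated molecules, in electronic energy at M06-2X/6-31G(d)//B3LYP-D3(BJ)/def2-SVP in the gas phase. Beside it stands a -67.5 kcal/mol reaction energy between the separate, relaxed molecules of the two sides, in electronic energy at M06-2X/6-31G(d)//B3LYP-D3(BJ)/def2-SVP in the gas phase. In electronic energy in the gas phase, the change from B3LYP-D3(BJ)/def2-SVP to M06-2X/6-31G(d)//B3LYP-D3(BJ)/def2-SVP raises the barrier, counted from the separated molecules, by 3.5 kcal/mol.

And with its other basis set? The computed value is a barrier of 13.4 kcal/mol above the separated molecules, in electronic energy at M06-2X/6-311+G(d,p)//B3LYP-D3(BJ)/def2-SVP in the gas phase. For the whole step, the counterpart is a -62.7 kcal/mol reaction energy between the separate, relaxed molecules of the two sides, in electronic energy at M06-2X/6-311+G(d,p)//B3LYP-D3(BJ)/def2-SVP in the gas phase. In electronic energy in the gas phase, the change from B3LYP-D3(BJ)/def2-SVP to M06-2X/6-311+G(d,p)//B3LYP-D3(BJ)/def2-SVP raises the barrier, counted from the separated molecules, by 5.3 kcal/mol.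

Two functionals remain, each taken once. The first of them brings a barrier of 9.8 kcal/mol above the separated molecules, in electronic energy at PBE0-D3(BJ)/def2-TZVP//B3LYP-D3(BJ)/def2-SVP in the gas phase. Its value for the whole step is a -66.7 kcal/mol reaction energy between the separate, relaxed molecules of the two sides, in electronic energy at PBE0-D3(BJ)/def2-TZVP//B3LYP-D3(BJ)/def2-SVP in the gas phase. In electronic energy in the gas phase, the change from B3LYP-D3(BJ)/def2-SVP to PBE0-D3(BJ)/def2-TZVP//B3LYP-D3(BJ)/def2-SVP raises the barrier, counted from the separated molecules, by 1.7 kcal/mol.

The last entry in the series provides a barrier of 15.3 kcal/mol above the separated molecules, in electronic energy at ωB97X-D/6-311+G(d,p)//B3LYP-D3(BJ)/def2-SVP in the gas phase. With it comes a -64.6 kcal/mol reaction energy between the separate, relaxed molecules of the two sides, in electronic energy at ωB97X-D/6-311+G(d,p)//B3LYP-D3(BJ)/def2-SVP in the gas phase. In electronic energy in the gas phase, the change from B3LYP-D3(BJ)/def2-SVP to ωB97X-D/6-311+G(d,p)//B3LYP-D3(BJ)/def2-SVP raises the barrier, counted from the separated molecules, by 7.2 kcal/mol.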